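The path begins at its reactant end, where every bond is still as drawn in the two separate molecules: `N#CC[C:9]#[N+:8][S-:1].CS[CH:6]=[CH2:2]>>CS[C@@H:6]1[S:1][N:8]=[C:9](CC#N)[CH2:2]1`. As drawn, from left to right, this step is a 1,3-dipolar cycloaddition of a nitrile sulfide to an alkene. One molecule, `N#CC[C:9]#[N+:8][S-:1]`, contains the three-atom chain C9, N8, S1. C9 is joined to N8 by a triple bond, N8 bears the formal positive charge, and S1, at the end of the chain, bears the formal negative charge. N8 and S1 carry no substituent. C9 carries a cyanomethyl group: a methylene carbon stands directly on C9, and a cyano group stands on that methylene carbon. The other molecule, `CS[CH:6]=[CH2:2]`, is methyl vinyl sulfide. Its C2 and C6 are joined by a double bond. C2 is a methylene end that bears two hydrogens and nothing else. C6 bears one hydrogen and a methylthio group, whose sulfur is bonded directly to C6.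

Two bonds form in this step. The C9-C2 bond joins the carbon end of the three-atom chain to the methylene end of the alkene. The S1-C6 bond joins the sulfur end of the chain to the carbon that bears the methylthio group. As drawn, no bond breaks, and two bonds change their order. C2-C6 drops to a single bond. C9-N8 goes from the triple bond of the reactant to the double bond of the product. The formal charges on N8 and S1 are gone in the product, and S1 remains bonded to N8 by the single bond that it has in the reactant.

The product, `CS[C@H:6]1[CH2:2][C:9](CC#N)=[N:8][S:1]1`, is a five-membered ring. Its atoms run in the order S1, N8, C9, C2, C6 and back to S1. C9 keeps the cyanomethyl group and now carries the double bond to N8. C2 is a ring methylene between C9 and C6. C6 is a stereocentre that bears one hydrogen and is bonded to two sulfur atoms, S1 in the ring and the sulfur of the methylthio group outside it.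

How far a bond has come means the share that it has made of its change in Wiberg bond order between the path's two ends; energies are electronic, at B3LYP-D3(BJ)/def2-SVP, in the gas phase, counted from the complex of the two partners. This step's barrier is 9.9 kcal/mol and its reaction energy -38.6 kcal/mol. The saddle point in numbers: C9-C2 2.21 Å (bond order 0.28) and S1-C6 3.12 Å (bond order 0.17). At the saddle point the two forming bonds have come 23% of their way on the mean; its class, 410 steps computed alike, has a median of 27%, with eight of ten from 22% to 32%: this step lies at the lower edge of that span, within a point of its end. These steps split at their median reaction energy, -33.6 kcal/mol: the more downhill half has its saddle points at a median of 26%, the other half at 29%: in this class the bonds have come less far at the saddle points of the more downhill steps; this step is of the more downhill half. Beside two other classes computed alike, from the most downhill on, each with its median reaction energy and the median of how far the bonds have come at its saddle points: this step's own class, 410 steps: -33.6 kcal/mol, 27%; 165 steps of the kind a hetero-Diels-Alder reaction of a heterodiene with an alkene: -29.0 kcal/mol, 35%; 128 steps of the kind a loss of dihydrogen from a five-membered ring (a 1,4-elimination across the ring): +10.1 kcal/mol, 47%. In this step's class the bonds have come within 5 points of the class's median in eight of ten or more of the steps: so much to allow for on a next step of the class; less far the more downhill that next step is. With the geometries unchanged, a better level, ωB97M-V/def2-TZVP, gives this step a reaction energy of -48.7 kcal/mol. At ωB97M-V/def2-TZVP the median reaction energy for this step's class would be about -44 kcal/mol in place of -33.6 kcal/mol.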